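The question is this: for the step `C1(=CC[N:3](CC1)Cc1ccccc1)c1c[nH]c2ccc(cc21)OC(C)C.C[CH2:7][Br:4]>>CC(C)Oc1ccc2[nH]cc(C3=CC[N@@+:3](Cc4ccccc4)([CH2:7]C)CC3)c2c1.[Br-:4]`, which bonds change, what does the transition state look like, and how much energy does the step demand?

N3-C7 has to form and C7-Br4 has to break. In kind, the step is a substitution of halide by a tertiary amine. Both bonds share C7, the methylene carbon of the bromoethane, which also carries a methyl group. In the substrate, N3 carries three carbon groups: a benzyl group and two methylene carbons of its ring. The product has an ethyl group on N3 as a fourth carbon group, and N3 bears a positive formal charge there, while Br4 appears as bromide. The indole ring system, its isopropoxy group and the ring double bond hold none of the changing bonds, and each is drawn the same on both sides.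

Two questions arise at once. What are the lengths of the two changing bonds at the saddle point, and which partner gives up electrons?

The bromoethane has a C7-Br4 separation of 1.96 Å at the reactant end of the path. The two changing bonds have lengths of 2.04 Å for N3-C7 and 2.50 Å for C7-Br4 at the transition state. The new bond in the product has N3-C7 measuring 1.52 Å at the end of the path.

What do the bonds look like electronically at the saddle point? In this answer, charges and Wiberg bond orders were taken from GFN2-xTB. The calculation shows a bond order of 0.32 for N3-C7 at the saddle point and a bond order of 0.55 for C7-Br4. As for the flow of charge, the substrate has given up charge at the saddle point, and the bromoethane has taken up charge at the saddle point.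

How high, then, is the step?

Both energies and geometries rest on OrbMol v2 (a neural network potential). For the energy, the scale is gas-phase electronic energy, from the complex of the two partners, if nothing else is said. The computed step has a barrier of 27.5 kcal/mol. The path was traced from a single initial conformer. The potential stands in for ωB97M-V/def2-TZVPD.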